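In `CC[C:8]1=[CH:6][S:3][C:1](C)(C)[CH:7]=[CH:2]1>>CC/[C:8]([CH:6]=[S:3])=[CH:2]/[CH:7]=[C:1](C)C`, the one bond to be broken is S3-C1, and no bond between two atoms that were unbonded has to be made.

The step drawn here, read from left to right, is a six-electron ring opening of a 2H-thiopyran, in which the bond from sulfur to the saturated ring carbon breaks, to an open-chain thiocarbonyl compound with a cis middle double bond.

What stands on the left? A six-membered ring of one sulfur and five carbons, in which S3 is bonded to C1. Its double bonds are C8-C6 and C7-C2, and the single bond C2-C8 joins them. C1 carries two methyl groups, C8 carries an ethyl group, and C6, C7 and C2 carry one hydrogen each.

What stands on the right? An open chain of the same six ring atoms, with S3 at one end and C1 at the other. S3 is terminal there, bonded to C6 alone.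

How many molecules and rings does each side have? Each side is one molecule with the same atoms. The left side has one ring and the right side has none.

Which bonds differ in drawn order between the two sides? S3-C6, C1-C7 and C2-C8 each rise to a double bond. C7-C2 and C8-C6 each drop to a single bond.

What sits at the two ends of the chain? The carbon of the thiocarbonyl end, C6, bears a hydrogen. The carbon at the other end, C1, bears none.

Both reaction energies are taken between the reactant and the product, each at its lowest located minimum, the reactant side's energy being taken off the product side's; a single level serves throughout, B3LYP-D3(BJ)/def2-SVP in the gas phase, for geometries and harmonic frequencies too; in this class one molecule becomes another.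

The electronic reaction energy of this step, 10.5 kcal/mol, becomes 9.7 kcal/mol with zero-point energy: the correction amounts to -0.8 kcal/mol.

Every vibration keeps some energy even at absolute zero, its zero-point energy; no molecule is gained or lost here, so the correction reflects stiffer or softer vibrations, not more or fewer of them.

Across all classes, over 14,077 computed steps in which one molecule becomes another (none larger than 26 non-hydrogen atoms), around a median of 0.0 kcal/mol, four in five of the corrections lie from -0.9 kcal/mol to +1.8 kcal/mol; for a step whose class is not counted, that gives: the electronic reaction energy as it stands, margin 1.8 kcal/mol.

Counting this class alone, 290 steps give a median correction of -1.0 kcal/mol, four in five between -1.2 kcal/mol and -0.8 kcal/mol; the step told here stands at the upper end of that range.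

The class's rule gives a further step's reaction energy with zero-point energy as its electronic reaction energy less 1.0 kcal/mol, give or take 0.2 kcal/mol, as far as that range reaches from the median; the margins told here describe the correction's spread, not the reaction energy's accuracy.

Here the rule by the count of molecules leaves 10.5 kcal/mol as it stands, and the calculation gives 9.7 kcal/mol: a gap of 0.8 kcal/mol, inside that rule's margin of 1.8 kcal/mol.

By the class's rule the estimate is 10.5 kcal/mol less 1.0 kcal/mol, or 9.5 kcal/mol: a gap of 0.2 kcal/mol to the computed 9.7 kcal/mol, inside that rule's margin of 0.2 kcal/mol; the nearer estimate is the class's. On the same geometries the more reliable ωB97M-V/def2-TZVP gives this step an electronic reaction energy of +17.5 kcal/mol.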